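Here is the step on the board: `CC[C:1]#[N+:4][CH2-:5].C[C:6]#[C:9]c1ccc(C#N)cc1>>CC[C:1]1=[N:4][CH2:5][C:6](C)=[C:9]1c1ccc(C#N)cc1`. We start with what sits on the reacting atoms. In the left-hand molecule, C1 carries an ethyl group and is joined to N4, and N4 is joined in turn to C5, a methylene end. The drawing places a positive charge on N4 and a negative charge on C5. In its partner, C6 carries a methyl group, and C9 carries a benzene ring with a cyano group at the para position. On the right of the arrow, C1-C9 is a new bond and C5-C6 is a new bond. C1, N4, C5, C6 and C9 now make up a ring of five atoms, with the ethyl group still on C1, the methyl group on C6 and the benzene ring on C9.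

As drawn, from left to right, this step is a 1,3-dipolar cycloaddition of a nitrile ylide to an alkyne.

Two questions stand open for us. How high is the barrier on the way to that ring? And how far does the number differ from one level to the next? The saddle point and the minima on both sides were optimised at B3LYP-D3(BJ)/def2-SVP, and every other level we name is a single point on those geometries. Here the level is B3LYP-D3(BJ)/def2-SVP in the gas phase, energies are told in electronic energy and a barrier is measured from the complex of the two partners, save where something else is named.

We take the shifts ahead of the barriers, one name at a time, and we begin with the level that shares its functional with the geometry's own: going from B3LYP-D3(BJ)/def2-SVP to B3LYP/6-31G(d)//B3LYP-D3(BJ)/def2-SVP, in electronic energy in the gas phase, moves the barrier, counted from the complex of the two partners, by 0.8 kcal/mol: the two values count as about the same (this shift includes the effect of dropping the dispersion correction). Next on our list, going from B3LYP-D3(BJ)/def2-SVP to PBE0-D3(BJ)/def2-TZVP//B3LYP-D3(BJ)/def2-SVP, in electronic energy in the gas phase, lowers the barrier, counted from the complex of the two partners, by 1.4 kcal/mol. We turn to the third name, where going from B3LYP-D3(BJ)/def2-SVP to ωB97M-V/def2-TZVP//B3LYP-D3(BJ)/def2-SVP, in electronic energy in the gas phase, raises the barrier, counted from the complex of the two partners, by 1.9 kcal/mol. For the fourth name, going from B3LYP-D3(BJ)/def2-SVP to ωB97X-D/6-311+G(d,p)//B3LYP-D3(BJ)/def2-SVP, in electronic energy in the gas phase, raises the barrier, counted from the complex of the two partners, by 2.9 kcal/mol.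

Now we write the barriers themselves in the same order: the barrier in electronic energy above the complex of the two partners in the gas phase, always with the saddle point and the minima on both sides as optimised at B3LYP-D3(BJ)/def2-SVP, comes to 11.2 kcal/mol at B3LYP-D3(BJ)/def2-SVP, 10.4 kcal/mol at B3LYP/6-31G(d), 9.8 kcal/mol at PBE0-D3(BJ)/def2-TZVP, 13.1 kcal/mol at ωB97M-V/def2-TZVP and 14.1 kcal/mol at ωB97X-D/6-311+G(d,p).

And the two ends of the path: how far apart do they lie in energy? The step from the left of our board to the right carries a reaction energy of -83.0 kcal/mol in electronic energy between the minima at the two ends of the path at B3LYP-D3(BJ)/def2-SVP in the gas phase. Beneath it we write a reaction energy of -84.8 kcal/mol in electronic energy between the minima at the two ends of the path at B3LYP/6-31G(d)//B3LYP-D3(BJ)/def2-SVP in the gas phase. The next line holds a reaction energy of -91.1 kcal/mol in electronic energy between the minima at the two ends of the path at PBE0-D3(BJ)/def2-TZVP//B3LYP-D3(BJ)/def2-SVP in the gas phase. Then comes a reaction energy of -89.4 kcal/mol in electronic energy between the minima at the two ends of the path at ωB97M-V/def2-TZVP//B3LYP-D3(BJ)/def2-SVP in the gas phase. The closing line of our column holds a reaction energy of -88.9 kcal/mol in electronic energy between the minima at the two ends of the path at ωB97X-D/6-311+G(d,p)//B3LYP-D3(BJ)/def2-SVP in the gas phase.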